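`C[C:8]#[N+:6][O-:9].CC(C)N(C)[C:3]#[N:7]`

Start with what hangs on the reacting atoms. In the smaller molecule a methyl group sits on C8, and C8 is triple-bonded to N6, which carries the formal plus charge and holds O9, the atom with the formal minus charge. In the other molecule the cyano group, C3 and N7, hangs on an amine nitrogen, and that nitrogen carries a methyl group and an isopropyl group. C3 has no other substituent, and N7 is the terminal atom with no substituent at all. The reaction as drawn: `C[C:8]#[N+:6][O-:9].CC(C)N(C)[C:3]#[N:7]>>CC(C)N(C)[c:3]1[o:9][n:6][c:8](C)[n:7]1`. As drawn, from left to right, this step is a 1,3-dipolar cycloaddition of a nitrile oxide to a nitrile.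

Reading the labels, the nitrile oxide brings three reacting atoms in a row, C8, N6 and O9, and the cyano group brings two, C3 and N7. The pairing goes end to end: C8 joins N7 and O9 joins C3. Two bonds form, C8-N7 and O9-C3, and no bond breaks as drawn. C8-N6 and N7-C3 are drawn as triple bonds on the left and stand as ring bonds on the right. N6 and O9 stay joined to each other. At the saddle point the reacting atoms form a ring of five atoms. The methyl group on C8 and the two groups on the amine nitrogen take no part in the bond changes.

New in the product is a five-membered ring, with the amine group on C3 and the methyl group on C8. The formal charges of the nitrile oxide are gone from the drawn product.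

Gas phase, electronic energies, barriers from the separated molecules; the geometries come from B3LYP-D3(BJ)/def2-SVP. Between B3LYP-D3(BJ)/def2-SVP and ωB97M-V/def2-TZVP this step's barrier moves by +3.5 kcal/mol: from 8.4 kcal/mol to 11.9 kcal/mol. In its class, 32 steps computed alike, the same change comes to +3.8 kcal/mol in the median and to between +3.2 kcal/mol and +4.5 kcal/mol in eight of ten: this step lies inside that span. What to allow for on a next step of this class computed alike: 0.7 kcal/mol around the barrier at B3LYP-D3(BJ)/def2-SVP with the class's median added, as in eight of ten or more of these steps. For this step the sum is 12.2 kcal/mol and the barrier at ωB97M-V/def2-TZVP 11.9 kcal/mol: 0.3 kcal/mol apart, within the allowance; without the median added the miss is 3.5 kcal/mol; this step is itself among the 32 steps counted.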